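Question: for the ring opening of `O=CC1N[CH2:2][CH2:5][NH:4]1` to `[H]/[C-]=[NH+]/C(C=O)NC`, how does the barrier of one and the same saddle point come out at the levels applied to it?

At the saddle point the reacting atoms C2, C5 and H5 form a ring of three atoms, and all the bonds that are made or lost lie in it. With labels the step is `O=CC1N[CH2:2][CH2:5][NH:4]1>>[H]/[C-:5]=[NH+:4]/C(C=O)N[CH3:2]`. In the reactant, C2 and C5 are the two neighbouring methylene carbons of a five-membered ring that holds two nitrogen atoms; C5 is bonded to N4 and carries H5, and the carbon between the two nitrogens carries the aldehyde group. The hydrogen H5 moves from one carbon to its neighbour: C5-H5 breaks and C2-H5 forms. In the same step C5-C2 breaks, so the five-membered ring opens. C2 ends as a methyl group on its nitrogen. C5 keeps one hydrogen, and C5-N4 rises to a double bond, drawn with a negative formal charge on C5 and a positive one on N4.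

The geometries were found at B3LYP-D3(BJ)/def2-SVP in the gas phase; the other levels are single points on them. How high is the barrier at each level? What does the reaction energy come to? Which way does each change of level move the barrier?

A convention is needed for the energies: unless something else is named, an energy here is an electronic energy at B3LYP-D3(BJ)/def2-SVP in the gas phase, and a barrier is counted from the minimum at the reactant end of the path.

For the barriers the calculation gives this result: with the saddle point and the minima on both sides kept as optimised at B3LYP-D3(BJ)/def2-SVP, the barrier in electronic energy above the minimum at the reactant end of the path in the gas phase comes to 79.7 kcal/mol at M06-2X/def2-TZVP, 80.9 kcal/mol at ωB97M-V/def2-TZVP and 72.1 kcal/mol at B3LYP-D3(BJ)/def2-SVP.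

Next come the reaction energies. At the level of the geometries the calculation gives a reaction energy of 49.6 kcal/mol in electronic energy between the minima at the two ends of the path at B3LYP-D3(BJ)/def2-SVP in the gas phase. The first single-point level gives a reaction energy of 50.5 kcal/mol in electronic energy between the minima at the two ends of the path at M06-2X/def2-TZVP//B3LYP-D3(BJ)/def2-SVP in the gas phase. The second gives a reaction energy of 50.9 kcal/mol in electronic energy between the minima at the two ends of the path at ωB97M-V/def2-TZVP//B3LYP-D3(BJ)/def2-SVP in the gas phase.

Now the shifts of the barrier, in the same order of levels. According to the calculation, going from B3LYP-D3(BJ)/def2-SVP to M06-2X/def2-TZVP//B3LYP-D3(BJ)/def2-SVP, in electronic energy in the gas phase, raises the barrier, counted from the minimum at the reactant end of the path, by 7.5 kcal/mol. For the other functional, going from B3LYP-D3(BJ)/def2-SVP to ωB97M-V/def2-TZVP//B3LYP-D3(BJ)/def2-SVP, in electronic energy in the gas phase, raises the barrier, counted from the minimum at the reactant end of the path, by 8.7 kcal/mol.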